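At the reactant end of the path, no bond has started to change, and all the atoms of the step still belong to one neutral molecule. The reaction as drawn is `C[Si](C)(C)[C:6]1=[C:7](C(F)(F)F)[N:3](C)[C:8](=[O:5])[C:2]1=O>>C[Si](C)(C)[C:6](=[C:2]=O)/[C:7](C(F)(F)F)=[N:3]/C.[C-:8]#[O+:5]`. As drawn, from left to right, this step is a loss of carbon monoxide from a pyrrole-2,3-dione to an imidoylketene.

The reactant `C[N:3]1[C:8](=[O:5])[C:2](=O)[C:6]([Si](C)(C)C)=[C:7]1C(F)(F)F` holds one five-membered ring, whose members, in order around it, are N3, C8, C2, C6 and C7. C8 carries O5 as a carbonyl oxygen, and C2 carries a second carbonyl oxygen, so the two carbonyl carbons stand side by side, joined by C8-C2. C8 is also the ring neighbour of N3, and N3 bears a methyl group. On the other side of N3 stands C7, which bears a trifluoromethyl group. C7 is joined by the ring's carbon-carbon double bond to C6, and C6 bears a trimethylsilyl group and is bonded to C2. Each ring atom thus carries one group or one carbonyl oxygen.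

Two bonds break in this step: N3-C8 breaks, and C8-C2 breaks. These are the two ring bonds on either side of C8, and no bond forms between atoms that were apart in the reactant. C8 leaves the ring with O5 still attached, and the four remaining ring atoms stay behind as an open chain running C2, C6, C7, N3. Within that chain, the drawn bonds are rearranged. N3-C7 rises to a double bond, which makes C7 an imine carbon with the trifluoromethyl group still on it and the methyl group still on N3. C6-C7 drops to a single bond. C2-C6 rises to a double bond, and C2 keeps its oxygen, so that C2 becomes the central carbon of a ketene unit whose other end, C6, still bears the trimethylsilyl group. The larger product is `C/N=C(/C(=C=O)[Si](C)(C)C)C(F)(F)F`. The other is `[C-:8]#[O+:5]`, in which C8 and O5 are drawn with a triple bond, a formal negative charge on C8 and a formal positive charge on O5, where the reactant has a carbonyl double bond.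

A bond's progress is the share made of its change in Wiberg bond order from end to end of the path; the energies, electronic, in the gas phase, at B3LYP-D3(BJ)/def2-SVP, count from the minimum at the reactant end of the path. This step's barrier is 45.8 kcal/mol and its reaction energy +32.8 kcal/mol. At the saddle point N3-C8 measures 2.03 Å (bond order 0.35) and C8-C2 measures 2.19 Å (bond order 0.29). There the two breaking bonds have come 69% of their way on the mean; in its class, 182 steps computed alike, the median is 74% and eight of ten lie between 71% and 77%: this step lies under the lower end of that span. Up to a reaction energy of +37.8 kcal/mol, their median, these steps make up the less uphill half, with saddle points at a median of 73%; the other half at 75%: in this class the bonds have come less far at the saddle points of the less uphill steps; this step is of the less uphill half. Three classes, computed alike and ordered by their median reaction energies, each with that median and, behind it, the median of how far the bonds have come at its saddle points: 127 steps of the kind a 1,2-shift of hydrogen in a singlet carbene: -55.2 kcal/mol, 48%; 450 steps of the kind a 1,3-dipolar cycloaddition of a sulfine (a thiocarbonyl oxide) to an alkene: -32.0 kcal/mol, 37%; this step's own class, 182 steps: +37.8 kcal/mol, 74%. On a next step of this step's class allow for 3 points to either side of the class's median: eight of ten or more of its steps lie within that; less far the less uphill that next step is. This step's reaction energy is better taken from ωB97M-V/def2-TZVP, which on the same geometries gives +23.0 kcal/mol. At ωB97M-V/def2-TZVP the median reaction energy for this step's class would be about +29 kcal/mol in place of +37.8 kcal/mol. At ωB97M-V/def2-TZVP the median reaction energy for the 1,3-dipolar cycloaddition of a sulfine to an alkene would be about -28 kcal/mol in place of -32.0 kcal/mol.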